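What difference do two kinds of calculation make to the barrier of this step, and what do I allow for on a next step of its class?

Begin with the groups that sit on the reacting atoms, as drawn: `C[N:7]([CH3:9])[C@@H:4](C)[NH:3]N>>C/[N:7]=[CH:4]/C.N[NH:3][CH3:9]`. A class here gathers steps in which the same bonds change; in this step a carbon-nitrogen bond forms, two carbon-nitrogen bonds break and a carbon-nitrogen single bond becomes a double bond; its fellow members are steps that start from one molecule, from a public data set, recomputed here. The sorting looks at the changing bonds and at which of them share an atom, at nothing beyond in the molecule; the members hold up to 10 non-hydrogen atoms.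

The reactant has one carbon, C4, joined to two nitrogens, N3 and N7. C4 is a stereocentre, and it also bears a methyl group and a hydrogen. N7 bears two methyl groups, and C9 is the labelled one of the pair. N3 bears a hydrogen and an amino group, which makes it one end of a hydrazine unit. In this step C9 passes from N7 to N3: C9-N7 breaks and C9-N3 forms. In the same step C4-N3 breaks and C4-N7 rises to a double bond. At the saddle point C4, N3, C9 and N7 form a ring of four atoms. One product is an imine, drawn as the E isomer, with the new double bond between C4 and N7, and with N7 now bearing a single methyl group. The other product is methylhydrazine, in which C9 is the new methyl group on N3.

Barriers from the minimum at the reactant end of the path, in electronic energy, in the gas phase, on geometries optimised at B3LYP-D3(BJ)/def2-SVP. From M06-2X/def2-TZVP to ωB97M-V/def2-TZVP this step's barrier goes from 90.5 kcal/mol to 88.6 kcal/mol: by -1.9 kcal/mol. That move has a median of -1.2 kcal/mol in its class (162 steps computed alike) and runs from -1.9 kcal/mol to -0.5 kcal/mol in eight of ten: this step lies at the lower edge of that span. For a next step of this class computed alike, add the class's median to its barrier at M06-2X/def2-TZVP and allow 0.7 kcal/mol either way for the barrier at ωB97M-V/def2-TZVP: the sum lay that near in eight of ten or more of the steps counted. Left as it stands, this step's 90.5 kcal/mol at M06-2X/def2-TZVP lies 1.9 kcal/mol from its barrier at ωB97M-V/def2-TZVP; the sum with the median, 89.3 kcal/mol, is 0.7 kcal/mol off, within the allowance. The 162 steps counted include this step.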